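`[CH:8]#[N+:3][CH2-:9].c1ccc(CC[C:4]#[CH:5])cc1>>c1ccc(CC[C:4]2=[CH:5][CH2:9][N:3]=[CH:8]2)cc1`

`[CH:8]#[N+:3][CH2-:9].COC(=O)CC[C:4]#[CH:5]>>COC(=O)CC[C:4]1=[CH:5][CH2:9][N:3]=[CH:8]1`

As drawn, from left to right, either reaction is a 1,3-dipolar cycloaddition of a nitrile ylide to an alkyne.

One group separates the two drawings: the benzyl member has a benzyl group where the (methoxycarbonyl)methyl member has a (methoxycarbonyl)methyl group, a methyl ester on a methylene. In each alkyne, C4 and C5 are the two triply bonded carbons. C5 carries a hydrogen and C4 carries a methylene. The changed group is bonded to that methylene, with one carbon between it and C4, further off than any atom next to a reacting atom.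

The other partner is the same nitrile ylide in both reactions, a chain of three atoms. C8 bears one hydrogen and a triple bond to the positively charged N3, and C9 is a methylene carbon with the formal negative charge. C8-C4 forms and C9-C5 forms, two new bonds, and no bond breaks as drawn. C4-C5 is triple in the alkyne and double in the product. The ring that closes has five atoms: C4, C5, C9, N3 and C8. Each product is neutral, with a carbon-nitrogen double bond between N3 and C8, and its side chain stays on C4, ending in a phenyl ring for the benzyl member and in the methyl ester for the (methoxycarbonyl)methyl member.

A gap is called only where it is larger than 1.0 kcal/mol; both kinds of energy are computed on one set of geometries, optimised at B3LYP-D3(BJ)/def2-SVP, with the harmonic frequencies from there; the numbers compared are barriers at B3LYP-D3(BJ)/def2-SVP in the gas phase; a barrier means, for both members, the height above the separated molecules; the free energies are for 298.15 K, each molecule taken as an ideal gas at 1 atm; from two separated molecules a barrier in free energy also counts the free motion that is lost when the two move as one at the saddle point, which the electronic energy leaves out.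

The benzyl member's barrier stands at 5.4 kcal/mol and the (methoxycarbonyl)methyl member's at 6.3 kcal/mol in electronic energy; the gap, 0.9 kcal/mol, is too close to call.

The barriers in free energy are 18.8 kcal/mol for the benzyl member and 19.9 kcal/mol for the (methoxycarbonyl)methyl member; the gap is 1.1 kcal/mol, and the lower barrier is the benzyl member's.

The benzyl member's barrier moves by +13.4 kcal/mol from electronic energy to free energy, the (methoxycarbonyl)methyl member's by +13.6 kcal/mol: the gap (the (methoxycarbonyl)methyl member's barrier less the benzyl member's) goes from +0.9 kcal/mol to +1.1 kcal/mol and so moves by 0.2 kcal/mol.

Among 136 counted pairs that 153 reactions of the class form, a single barrier moves by a median of 12.6 kcal/mol, the gap of a pair by a median of 0.5 kcal/mol, signs left aside; eight of ten gaps stay within 1.1 kcal/mol; where the gap is called in electronic energy, in 99 pairs, the order holds in free energy in 86, turns in 1 and is too close to call in 12; this pair is among those counted.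

Should a further pair of this class come up, what the gap is in electronic energy serves as the estimate in free energy, and eight of ten stay within 1.1 kcal/mol of that; a single barrier is another matter: its median move, 12.6 kcal/mol, is at least twice the gap's, 0.5 kcal/mol; what is counted is what the change of the kind of energy does to a pair's gap, not the error of the harmonic treatment.

This pair's gap moves by 0.2 kcal/mol, within the allowance of 1.1 kcal/mol; the order of the two is too close to call in electronic energy and called in free energy, with the benzyl member the lower.

How often such an estimate holds was counted on some computed cases of the class; for further cases it may hold less often.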